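Let us start at the reactant end of the path, with the two molecules on the board and every bond as it is drawn. Here is the whole step, with its labels: `C[CH:2]=[N+:8]=[N-:1].C[C:3](CO)=[CH2:7]>>C[C@@H:2]1[N:8]=[N:1][C@@:3](C)(CO)[CH2:7]1`.

On the left we have a diazo compound. C2 carries a methyl group and one hydrogen, and it is doubly bonded to N8, the central nitrogen with the formal plus charge. N8 is doubly bonded in turn to N1, the terminal nitrogen with the formal minus charge. The other molecule is an alkene: C3 carries a methyl group and a hydroxymethyl group, and it is doubly bonded to C7, a methylene end.

Now let us read the right-hand side. Two bonds form: C2-C7 joins the diazo carbon to the methylene end, and N1-C3 joins the terminal nitrogen to the alkene carbon that bears the two groups. C2-N8 drops to a single bond, and C7-C3 drops to a single bond. Going round the new ring we read C2, N8, N1, C3 and C7, a ring of five atoms, with the methyl group still on C2 and both groups still on C3.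

The step drawn here, read from left to right, is a 1,3-dipolar cycloaddition of a diazo compound to an alkene.

We should fix our terms now, while the board is still free of numbers. By bond order is meant the Wiberg bond order in the IAO basis, by charge the IAO charge. What follows is electronic energy at B3LYP-D3(BJ)/def2-SVP in the gas phase, with each barrier counted from the complex of the two partners, wherever nothing else is named.

Take C2 and C7, then N1 and C3, the atoms of the two new bonds. 1% of the way along the stretch of the path in which the bonds change, the electronic energy at B3LYP-D3(BJ)/def2-SVP in the gas phase lies 6.8 kcal/mol above the complex of the two partners; C2-C7 measures 2.69 Å (bond order 0.06), N1-C3 measures 2.65 Å (0.05).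

Where does the transition state lie? The transition state lies at 36% of the stretch of the path in which the bonds change.

How far have the two forming bonds come there? Early or late is judged here by the bond orders: on average the two forming bonds have come 31% of their way at the transition state (early under 40%, late over 60%), which makes it early; the place on the way, in per cent of the stretch, is a second measure. Along the path the bonds change in one stage.

How high is the pass that we have to cross? The calculation gives a barrier of 15.2 kcal/mol at B3LYP-D3(BJ)/def2-SVP in the gas phase, in electronic energy, above the complex of the two partners. Beside it we set a barrier of 17.4 kcal/mol at ωB97M-V/def2-TZVP//B3LYP-D3(BJ)/def2-SVP in the gas phase, in electronic energy, above the complex of the two partners.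

We walk on past the transition state and return to C2-C7 and N1-C3 on the board. 99% of the way along the stretch of the path in which the bonds change, the electronic energy at B3LYP-D3(BJ)/def2-SVP in the gas phase lies 24.5 kcal/mol below the complex of the two partners; C2-C7 measures 1.57 Å (bond order 0.97), N1-C3 measures 1.66 Å (0.86). At 99% of that stretch the path is not yet at its end: the energy there lies 6.9 kcal/mol above the minimum at the product end of the path. The step carries a -31.4 kcal/mol reaction energy at B3LYP-D3(BJ)/def2-SVP in the gas phase, in electronic energy, between the minima at the two ends of the path. With the geometries unchanged, a better level, ωB97M-V/def2-TZVP, gives this step a reaction energy of -38.5 kcal/mol.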